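`C[CH:2]([NH2:6])[CH2:5]N/[C:3](N)=[N:1]\N`

Which bonds have to be made and broken between C2, C3, C5, N1, N6 and the hydrogen H6 can be read off the reaction as drawn: `C[CH:2]([NH2:6])[CH2:5]N/[C:3](N)=[N:1]\N>>[H]/[N:6]=[CH:2]\C.N[NH:1][C:3]1(N)N[CH2:5]1`. What is called its class here: steps of two public data sets, computed anew, whose bonds form, break and change in order between the same elements and in the same pattern as this one's.

The starting molecule is open-chain, with no ring anywhere in it. C2 carries a methyl group, one hydrogen, the amino group N6 and the methylene carbon C5. H6 is one of the two hydrogens on N6. C5 bears two hydrogens and is joined through an unlabelled nitrogen, itself bearing one hydrogen, to C3. C3 carries that linking nitrogen, a free amino group and a double bond to N1, and N1 carries a further amino group.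

Two bonds form and two break. On the hydrogen side, N6-H6 breaks and N1-H6 forms: H6 passes from N6 to N1. On the carbon side, C2-C5 breaks and C5-C3 forms: C5 passes from C2 to C3, and it stays joined to the linking nitrogen throughout. In the same step C2-N6 rises to a double bond and C3-N1 drops to a single bond. At the saddle point the reacting atoms C2, C5, C3, N1, H6 and N6 form a ring of six atoms.

One molecule goes in and two come out. One of them is the imine `[H]/[N:6]=[CH:2]\C`, with a methyl group on C2 and one hydrogen on N6. The other, `N[NH:1][C:3]1(N)[CH2:5]N1`, holds a new three-membered ring of C3, C5 and the linking nitrogen; C3 keeps its amino group, and N1 now bears the former H6 beside its own amino group.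

Both barriers are electronic energies in the gas phase, counted from the minimum at the reactant end of the path, on geometries from B3LYP-D3(BJ)/def2-SVP. The barrier of this step: 82.0 kcal/mol at B3LYP/def2-SVP; 80.0 kcal/mol at B3LYP-D3(BJ)/def2-SVP; the move, -2.0 kcal/mol. Its class, 42 steps computed alike, has a median of -0.8 kcal/mol for that change, with eight of ten from -2.1 kcal/mol to +0.1 kcal/mol: this step lies inside that span. In eight of ten or more of these steps the class's median, added to the barrier at B3LYP/def2-SVP, gave the barrier at B3LYP-D3(BJ)/def2-SVP to within 1.3 kcal/mol: on a next step of the class computed alike allow for that much. On this step itself 82.0 kcal/mol with the median added gives 81.2 kcal/mol, 1.2 kcal/mol from the 80.0 kcal/mol at B3LYP-D3(BJ)/def2-SVP: within that allowance; taken as it is, the barrier at B3LYP/def2-SVP misses that at B3LYP-D3(BJ)/def2-SVP by 2.0 kcal/mol; this step is one of the 42 steps counted.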